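What happens when the two molecules of `CC[N+:6](=[CH2:4])[O-:3].Fc1cccc([C:7]#[CH:8])c1>>CC[N:6]1[CH2:4][CH:8]=[C:7](c2cccc(F)c2)[O:3]1` meet, how high is the barrier, and what does the transition state look like?

Looking only at these structures, the forecaster thought that pi bonds would be traded for sigma bonds. It reasoned that such a trade should be strongly exothermic, and that the transition state should therefore sit early on the path.

Before we go on, let us read the drawing together. As drawn, from left to right, this step is a 1,3-dipolar cycloaddition of a nitrone to an alkyne. Partner A is `[CH2:4]=[N+:6]([O-:3])CC`, which bears O3, C4 and N6, and partner B is `[CH:8]#[C:7]c1cccc(F)c1`, which bears C7 and C8.

In partner A, N6 stands between O3 and C4 and carries the ethyl group. The drawing puts a positive formal charge on N6 and a negative one on O3, and C4 is a plain methylene end. In partner B, C7 carries the fluorophenyl ring, while C8 is the terminal carbon with its one hydrogen. Two bonds must form, C4-C8 and O3-C7, and a ring of five atoms closes: O3, N6, C4, C8 and C7. C4-N6 drops to a single bond, and the triple bond between C7 and C8 is drawn as a double bond in the product. Keep the two new bonds in view, for the questions below keep coming back to them.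

Now back to the forecast. For the two new bonds, the forecaster reasoned that C4-C8 should run ahead of O3-C7. It thought that two carbon atoms would overlap well, and it judged that oxygen would be the more electronegative and less polarizable atom on its way to the substituted carbon C7. From that the forecaster inferred one distance for each bond, with C4-C8 the shorter of the two. For the climb, the forecaster judged the nitrone simple and the aryl alkyne mildly electron poor. It expected an added cost because the linear alkyne would have to bend.

Now let us go through the calculation, one item at a time. The saddle point has a single imaginary frequency of 400i cm-1, and in it the reacting atoms form a ring of five atoms. Of the stretching of the two forming bonds in the imaginary mode, C4-C8 makes up 75%.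

Take the new carbon-carbon bond. In the finished ring the calculation has C4-C8 at 1.50 Å at the product end of the path, and the optimised saddle point has C4-C8 at 2.10 Å at the transition state. The forecast of 2.18 Å for C4-C8 turned out 0.08 Å too long, which counts as a hit.

Now the carbon-oxygen bond. The computed ring carries O3-C7 at 1.37 Å at the product end of the path, and the saddle point carries O3-C7 at 2.26 Å at the transition state. The forecast of 2.35 Å for O3-C7 turned out 0.09 Å too long, which counts as a hit.

A distance is one view of a bond, and a bond order is another. By bond order is meant the Wiberg bond order in the IAO basis, by charge the IAO charge, at B3LYP-D3(BJ)/def2-SVP. The saddle point shows a C4-C8 bond order of 0.39 at the transition state and an O3-C7 bond order of 0.24. Of the bonds already present in the reactants, the same structure has a C4-N6 bond order of 1.37, a C8-C7 bond order of 2.45 and an N6-O3 bond order of 1.26.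

How far along the way to the product does that place the new bonds? C4-C8 has made 38% of its change in bond order, and O3-C7 has made 23% of its change in bond order. The two forming bonds have made 31% of their change in bond order on average. The blind forecast that the transition state would be early holds: this is an early transition state. Along the path O3-C7 lags behind C4-C8, and along the path the bonds change in one stage.

What about charge passing from one molecule to the other? Partner A has given up 0.05 e of charge at the transition state, and partner B has taken up 0.05 e of charge at the transition state. Among the frontier orbitals of the two partners, the gap from the HOMO of partner B to the LUMO of partner A at B3LYP-D3(BJ)/def2-SVP, 6.1 eV, is larger than the gap from the HOMO of partner A to the LUMO of partner B at B3LYP-D3(BJ)/def2-SVP, 4.8 eV.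

That brings us to the energies you asked about. What follows is enthalpy at ωB97X-D/def2-TZVP on geometries from B3LYP-D3(BJ)/def2-SVP in the gas phase, with each barrier counted from the separated molecules, wherever nothing else is named. Begin with the price of bringing the partners into shape and what their contact pays back. The 11.2 kcal/mol of electronic energy to distort partner A, the 9.6 kcal/mol of electronic energy to distort partner B and the electronic interaction energy of -14.1 kcal/mol between them add up to the barrier of 6.7 kcal/mol in electronic energy above the separated molecules at B3LYP-D3(BJ)/def2-SVP in the gas phase. For the whole step the calculation reaches a reaction energy of -46.0 kcal/mol at ωB97X-D/def2-TZVP//B3LYP-D3(BJ)/def2-SVP in the gas phase, in enthalpy, between the separate, relaxed molecules of the two sides. Finally comes the figure from your question: the climb to the saddle point comes out as a 14.4 kcal/mol barrier at ωB97X-D/def2-TZVP//B3LYP-D3(BJ)/def2-SVP in the gas phase, in enthalpy, above the separated molecules. The blind forecast of 15.5 kcal/mol for the barrier in enthalpy above the separated molecules at ωB97X-D/def2-TZVP//B3LYP-D3(BJ)/def2-SVP in the gas phase turned out 1.1 kcal/mol too high, which counts as a hit.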